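`CC(C)(C)OC(=O)[CH:8]=[N+:9]=[N-:6].N#C[C:1]#[C:5]C#N`

Start with the drawing, as you always should. C8 carries one hydrogen and the ester group with its tert-butyl end, and it is bonded to N9, which is bonded in turn to the terminal N6. In the other molecule C1 and C5 share a triple bond, and each of them carries a cyano group. Partner A is `CC(C)(C)OC(=O)[CH:8]=[N+:9]=[N-:6]`, which bears N6, C8 and N9, and partner B is `N#C[C:1]#[C:5]C#N`, which bears C1 and C5.

The step drawn here, read from left to right, is a 1,3-dipolar cycloaddition of a diazo compound to an alkyne.

What has to change? Two bonds have to form: C8-C1 and N6-C5. C8-N9 drops to a single bond, and C1-C5 goes from the triple bond of partner B to the double bond of the product. The product carries a five-membered ring. For what comes later, keep one convention in mind: by bond order is meant the Wiberg bond order in the IAO basis, by charge the IAO charge, at B3LYP-D3(BJ)/def2-SVP.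

So what would the structures lead you to expect? The forecaster reasoned that the two cyano groups would make partner B electron-poor, with the occupied orbital of the dipole donating into the empty orbital of the alkyne. It argued that the largest lobe of that occupied orbital would sit on C8 and on N6 to a lesser degree. It expected C8-C1 to be the shorter of the two new bonds at the transition state, and it expected that bond to be clearly ahead in its progress. The forecaster judged that the ester group on C8 would temper the nucleophilicity of that carbon and raise the barrier. It guessed a figure for that barrier and a distance for each forming bond.

Now go to the transition state. How long are the two forming bonds there? The optimised structure has 2.15 Å for C8-C1 and 2.34 Å for N6-C5 at the transition state. The forecast of 2.15 Å for C8-C1 came out exactly right, which counts as a hit. The forecast of 2.45 Å for N6-C5 came out 0.11 Å too long, which counts as a hit. For comparison, the finished ring has a C8-C1 distance of 1.51 Å at the product end of the path and an N6-C5 distance of 1.44 Å.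

How far has each forming bond come? The calculation assigns a C8-C1 bond order of 0.34 at the transition state and an N6-C5 bond order of 0.24. Inside the two partners you find a C8-N9 bond order of 1.25 and a C1-C5 bond order of 2.22. C8-C1 has made 35% of its change in bond order, and N6-C5 has made 22% of its change in bond order. On the relative progress of the two new bonds, the blind forecast that C8-C1 would be further along than N6-C5 at the transition state has the numbers leaning in its favour: they put C8-C1 ahead, though not by enough on every measure for a firm call. The two forming bonds have made 28% of their change in bond order on average at the transition state, and this is an early transition state.

And the course of the path? The path has a single stage, and along the path C8-C1 changes before N6-C5.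

How high is the climb? What follows is electronic energy at ωB97M-V/def2-TZVP on geometries from B3LYP-D3(BJ)/def2-SVP in the gas phase wherever nothing else is named, with each barrier counted from the complex of the two partners. The calculation arrives at a barrier in electronic energy above the complex of the two partners at ωB97M-V/def2-TZVP//B3LYP-D3(BJ)/def2-SVP in the gas phase that comes to 16.6 kcal/mol. The blind forecast of 12.0 kcal/mol for the barrier in electronic energy above the complex of the two partners at ωB97M-V/def2-TZVP//B3LYP-D3(BJ)/def2-SVP in the gas phase came out 4.6 kcal/mol too low.

What does it cost to bend each partner into shape? The 17.1 kcal/mol of electronic energy to distort partner A, the 14.3 kcal/mol of electronic energy to distort partner B and the electronic interaction energy of -22.6 kcal/mol between them add up to the barrier of 8.8 kcal/mol in electronic energy above the separated molecules at B3LYP-D3(BJ)/def2-SVP in the gas phase.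

Where does the step end? At the end of the path stands a reaction energy of -42.4 kcal/mol in electronic energy between the minima at the two ends of the path at ωB97M-V/def2-TZVP//B3LYP-D3(BJ)/def2-SVP in the gas phase.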